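Look at the two molecules in this reaction: `C[c:5]1[n:4][n:1][cH:8][n:2][n:6]1.CC(=O)N[CH:11]=[CH2:10]>>CC(=O)N[C@@H:11]1[C@H:8]2[N:1]=[N:4][C@:5](C)([N:6]=[N:2]2)[CH2:10]1`. What sits on the reacting atoms? The left partner is a six-membered ring of two carbons and four nitrogens. C5 carries a methyl group, and C8 carries a hydrogen. On the alkene, C11 carries the nitrogen of an acetamide group, and C10 is a plain methylene end.

As drawn, from left to right, this step is a Diels-Alder reaction of an azine with an alkene.

Which bonds have to change? Two bonds form: C5-C10 and C8-C11. C10-C11 drops to a single bond. N6-N2 rises to a double bond, and N4-N1 rises to a double bond. The saddle point and the minima on both sides were optimised at B3LYP-D3(BJ)/def2-SVP, and every other level you meet here is a single point on those geometries.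

So two questions are open. How high is the barrier of this step? And how far does that number differ from level to level? One convention comes before the numbers: barriers are counted from the separated molecules; unless something else is named they are given in electronic energy, in the gas phase, at B3LYP-D3(BJ)/def2-SVP.

Start with the level of the geometries, where the calculation gives an 8.6 kcal/mol barrier in electronic energy above the separated molecules at B3LYP-D3(BJ)/def2-SVP in the gas phase. Take another basis set on the same geometries, and you read a 7.7 kcal/mol barrier in electronic energy above the separated molecules at B3LYP-D3(BJ)/6-31G(d)//B3LYP-D3(BJ)/def2-SVP in the gas phase. A third basis set yields a 12.5 kcal/mol barrier in electronic energy above the separated molecules at B3LYP-D3(BJ)/def2-TZVP//B3LYP-D3(BJ)/def2-SVP in the gas phase. Now a different functional enters, and you read a 4.9 kcal/mol barrier in electronic energy above the separated molecules at PBE0-D3(BJ)/def2-SVP//B3LYP-D3(BJ)/def2-SVP in the gas phase. A further functional brings an 11.4 kcal/mol barrier in electronic energy above the separated molecules at ωB97X-D/def2-SVP//B3LYP-D3(BJ)/def2-SVP in the gas phase. The last entry in the series is a 12.3 kcal/mol barrier in electronic energy above the separated molecules at ωB97X-D/6-311+G(d,p)//B3LYP-D3(BJ)/def2-SVP in the gas phase.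

What about the two ends of the step? Go through the levels in the same order, beginning with a reaction energy in electronic energy between the separate, relaxed molecules of the two sides at B3LYP-D3(BJ)/def2-SVP in the gas phase that comes to -18.4 kcal/mol. The next entry is a reaction energy in electronic energy between the separate, relaxed molecules of the two sides at B3LYP-D3(BJ)/6-31G(d)//B3LYP-D3(BJ)/def2-SVP in the gas phase that comes to -20.3 kcal/mol. The one after it is a reaction energy in electronic energy between the separate, relaxed molecules of the two sides at B3LYP-D3(BJ)/def2-TZVP//B3LYP-D3(BJ)/def2-SVP in the gas phase that comes to -13.7 kcal/mol. With the different functional you find a reaction energy in electronic energy between the separate, relaxed molecules of the two sides at PBE0-D3(BJ)/def2-SVP//B3LYP-D3(BJ)/def2-SVP in the gas phase that comes to -27.6 kcal/mol. The further functional has a reaction energy in electronic energy between the separate, relaxed molecules of the two sides at ωB97X-D/def2-SVP//B3LYP-D3(BJ)/def2-SVP in the gas phase that comes to -23.6 kcal/mol. The series closes with a reaction energy in electronic energy between the separate, relaxed molecules of the two sides at ωB97X-D/6-311+G(d,p)//B3LYP-D3(BJ)/def2-SVP in the gas phase that comes to -22.5 kcal/mol.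

Now return to the barrier and set each of the other levels against the level of the geometries. What does the first one do? Going from B3LYP-D3(BJ)/def2-SVP to B3LYP-D3(BJ)/6-31G(d)//B3LYP-D3(BJ)/def2-SVP, in electronic energy in the gas phase, moves the barrier, counted from the separated molecules, by 1.0 kcal/mol, which counts as about the same. And the next? Going from B3LYP-D3(BJ)/def2-SVP to B3LYP-D3(BJ)/def2-TZVP//B3LYP-D3(BJ)/def2-SVP, in electronic energy in the gas phase, raises the barrier, counted from the separated molecules, by 3.9 kcal/mol. What happens with the different functional? Going from B3LYP-D3(BJ)/def2-SVP to PBE0-D3(BJ)/def2-SVP//B3LYP-D3(BJ)/def2-SVP, in electronic energy in the gas phase, lowers the barrier, counted from the separated molecules, by 3.7 kcal/mol. Take the further functional on its two basis sets, one at a time. Going from B3LYP-D3(BJ)/def2-SVP to ωB97X-D/def2-SVP//B3LYP-D3(BJ)/def2-SVP, in electronic energy in the gas phase, raises the barrier, counted from the separated molecules, by 2.7 kcal/mol. Then the last one: going from B3LYP-D3(BJ)/def2-SVP to ωB97X-D/6-311+G(d,p)//B3LYP-D3(BJ)/def2-SVP, in electronic energy in the gas phase, raises the barrier, counted from the separated molecules, by 3.6 kcal/mol.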